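Which bonds, named by their atom labels, have to be made and broken in `C[Si](C)(C)[C:7]1=[CH:2][C@H:5]2[N:4]=[N:10][C@:9]1(C)[N:11]=[N:8]2>>C[Si](C)(C)[c:7]1[c:9](C)[n:10][n:4][cH:5][cH:2]1.[N:8]#[N:11]`?

The step drawn here, read from left to right, is a retro-Diels-Alder loss of dinitrogen from the bicyclic adduct of an azine and an alkyne.

C9-N11 and N8-C5 break. No bond joins two atoms that stood apart in the reactant. What is new on the product side is a change of bond type: N11-N8, drawn double in the reactant, is the triple bond of dinitrogen.

What is the reactant? It is a bicycle with C5 and C9 as bridgeheads. Three bridges of two atoms each join them: the carbon pair C2 and C7 with its double bond, the nitrogen pair N4 and N10, and the nitrogen pair N8 and N11, each nitrogen pair drawn with a double bond.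

What are the products? One is dinitrogen, made of N8 and N11. The other is a six-membered ring with two adjacent nitrogens. In that ring, C5-N4, C9-N10, C9-C7 and C5-C2, single in the reactant, gain double-bond character, and N4-N10 and C2-C7 lose double-bond character.

What sits at the reacting atoms? C9 carries a methyl group, C7 carries the trimethylsilyl group, and C5 and C2 each carry one hydrogen.

The geometries come from B3LYP-D3(BJ)/def2-SVP and stay the same at both levels; the energies are electronic, in the gas phase; a reaction energy is the difference between the separate, relaxed molecules of the two sides.

This step's reaction energy is -56.0 kcal/mol at B3LYP-D3(BJ)/def2-SVP and -59.9 kcal/mol at B3LYP-D3(BJ)/def2-TZVP; the shift is -3.9 kcal/mol.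

For this class (44 counted steps), the median shift is -4.2 kcal/mol and eight of ten fall between -4.5 kcal/mol and -4.0 kcal/mol; this step is among those counted and lies over that span.

On a further step of the class, its reaction energy at B3LYP-D3(BJ)/def2-SVP less 4.2 kcal/mol stands for the one at B3LYP-D3(BJ)/def2-TZVP, with a margin of 0.3 kcal/mol (how far the span above reaches from its median); the margin tells how well the one level can stand in for the other in this class, not how accurate either is.

On this step: -56.0 kcal/mol less 4.2 kcal/mol gives -60.2 kcal/mol; at B3LYP-D3(BJ)/def2-TZVP the calculation gives -59.9 kcal/mol; the difference, 0.3 kcal/mol, is inside the margin; a step beyond the span's end nearer the median can still lie inside the margin, which is the span's longer side.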